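`CN(C)C(N)[CH:5](O)[OH:8]`

The reacting carbon C5 carries a hydrogen, H5, and two hydroxyl groups, one of them O8-H8, and the carbon next to it carries an amino group, a dimethylamino group and a hydrogen: `CN(C)C(N)[CH:5](O)[OH:8]>>CN(C)C(N)[C:5](O)=[O:8].[H][H]`. This step is classed by the bonds that change in it: a hydrogen-hydrogen bond forms, a carbon-hydrogen bond breaks, a hydrogen-oxygen bond breaks and a carbon-oxygen single bond becomes a double bond; the other members are steps that start from one molecule, taken from two public data sets and computed anew, that share this pattern. The sorting looks at the changing bonds and at which of them share an atom, at nothing beyond in the molecule; the members hold up to 9 non-hydrogen atoms. The reactant `CN(C)C(N)[CH:5](O)[OH:8]` is a geminal diol, and the step starts from this one molecule alone. Neither nitrogen is bonded to a reacting atom; each stands two bonds from C5. The two hydrogens that matter here, H5 on carbon and H8 on oxygen, sit on atoms joined by C5-O8. The C5-H5 bond breaks and the O8-H8 bond breaks. H5 and H8 join in the new bond H8-H5, which leaves as a separate molecule of dihydrogen, `[H][H]`. C5-O8 rises to a double bond. The organic product is the carboxylic acid `CN(C)C(N)[C:5](=[O:8])O`, in which C5 now bears the double-bonded O8, a hydroxyl group and the carbon with the two nitrogen groups, while O8 bears no hydrogen. At the saddle point the reacting atoms C5, H5, H8 and O8 form a ring of four atoms. Barriers from the minimum at the reactant end of the path, in electronic energy, in the gas phase, on geometries optimised at B3LYP-D3(BJ)/def2-SVP. This step's barrier reads 80.4 kcal/mol at M06-2X/def2-TZVP and 77.5 kcal/mol at ωB97M-V/def2-TZVP, a move by -2.9 kcal/mol. The class's own record, 106 steps computed alike: a median move of -1.8 kcal/mol, eight of ten from -2.7 kcal/mol to -1.4 kcal/mol: this step lies under the lower end of that span. For a next step of this class computed alike, add the class's median to its barrier at M06-2X/def2-TZVP and allow 0.9 kcal/mol either way for the barrier at ωB97M-V/def2-TZVP: it held in eight of ten or more of these steps. This step's own barriers, 80.4 kcal/mol at M06-2X/def2-TZVP and 77.5 kcal/mol at ωB97M-V/def2-TZVP, differ by 2.9 kcal/mol; the sum with the median, 78.6 kcal/mol, is 1.1 kcal/mol off, outside the allowance. The 106 steps counted include this step.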